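Around the reacting atoms of `c1(c2CC[C@@](C)(C[N:2](CCN(C)C)CCC[CH2:1][Br:3])Oc2c(C)c(c1O)C)C>>[N+:2]1([CH2:1]CCC1)(CCN(C)C)C[C@@]1(C)Oc2c(c(c(O)c(C)c2CC1)C)C.[Br-:3]`, N2 is a tertiary amine nitrogen with three carbon substituents: a methylene group on a ring carbon that also bears a methyl group and the ring oxygen, a two-carbon chain that bears a dimethylamino group, and a four-carbon chain. C1 is the terminal methylene carbon of that four-carbon chain and bears Br3, with three further methylene groups between it and N2. The change drawn is a ring closure in which an amine displaces bromide from its own chain. Two bonds change: N2-C1 forms and C1-Br3 breaks. The organic product carries a five-membered ring and a formal positive charge. The dimethylamino group and the ring hydroxyl group appear unchanged on both sides.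

How long are N2-C1 and C1-Br3 at the saddle, and what are their bond orders? How high does the barrier lie, and what is the reaction energy?

The reactant has a C1-Br3 distance of 1.96 Å at the reactant end. The saddle point shows N2-C1 measuring 2.00 Å and C1-Br3 at 2.57 Å at the transition state. The closed ring has an N2-C1 length of 1.54 Å at the end of the path. In what comes next, bond orders are Wiberg values, computed with GFN2-xTB. The bonding appears as N2-C1 with a bond order of 0.37 at the saddle point and C1-Br3 with a bond order of 0.50.

The origin of both energies and geometries is OrbMol v2 (a neural network potential). For the energies, the zero is the minimum on the reactant side, in gas-phase electronic energy, save where noted. The calculation shows a barrier of 25.6 kcal/mol. The step comes with a reaction energy of 2.8 kcal/mol, between the minima at either end, the products lying together as an ion pair. The barrier rests on one starting conformer. The potential stands in for ωB97M-V with def2-TZVPD. The reaction energy is uphill only because nothing solvates the ions in the gas phase: in a polar solvent such a ring closure runs downhill, to the ammonium salt.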